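`C[C@H]1C[C@H:5]1[C:7]#[N:4]`

Three atoms make up the ring in which the bonds change at the saddle point: C5, C7 and N4. In the starting nitrile `C[C@H]1C[C@H:5]1[C:7]#[N:4]`, the ring carbon C5 carries the cyano group through C7, and C7 is triply bonded to N4. In `C[C@H]1C[C@H:5]1[N+:4]#[C-:7]` the same two atoms are attached the other way round, with N4 on C5 and C7 at the free end.

Which bonds does that require? C5-C7 breaks and C5-N4 forms. The cyclopropane ring, its methyl group and the triple bond between C7 and N4 are drawn alike on both sides. N4 bears a formal positive charge in the isocyanide and C7 a formal negative one.

How high does the molecule have to climb while the two-atom unit swings round on C5? A convention is needed to say so: unless something else is named, an energy here is an electronic energy at B3LYP-D3(BJ)/def2-SVP in the gas phase, and a barrier is counted from the minimum at the reactant end of the path. At the level of the geometries themselves the calculation gives a barrier of 65.2 kcal/mol in electronic energy above the minimum at the reactant end of the path at B3LYP-D3(BJ)/def2-SVP in the gas phase. Between the two ends it gives a reaction energy of 21.0 kcal/mol in electronic energy between the minima at the two ends of the path at B3LYP-D3(BJ)/def2-SVP in the gas phase.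

What does the dispersion term contribute to this number? The calculation finds that at B3LYP-D3(BJ)/def2-SVP, in electronic energy, the D3(BJ) dispersion term moves the barrier, counted from the minimum at the reactant end of the path, by 0.4 kcal/mol, which counts as about the same. With that term left out, the calculation also gives a reaction energy of 21.2 kcal/mol in electronic energy between the minima at the two ends of the path at B3LYP/def2-SVP//B3LYP-D3(BJ)/def2-SVP in the gas phase.

What happens to the barrier with another functional and another basis set? Here the calculation finds that going from B3LYP-D3(BJ)/def2-SVP to M06-2X/def2-TZVP//B3LYP-D3(BJ)/def2-SVP, in electronic energy in the gas phase, lowers the barrier, counted from the minimum at the reactant end of the path, by 3.5 kcal/mol. For the isocyanide against the nitrile it gives a reaction energy of 21.5 kcal/mol in electronic energy between the minima at the two ends of the path at M06-2X/def2-TZVP//B3LYP-D3(BJ)/def2-SVP in the gas phase.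

And with the third functional? The calculation finds that going from B3LYP-D3(BJ)/def2-SVP to ωB97M-V/def2-TZVP//B3LYP-D3(BJ)/def2-SVP, in electronic energy in the gas phase, lowers the barrier, counted from the minimum at the reactant end of the path, by 4.3 kcal/mol. The accompanying result for the two ends is a reaction energy of 21.7 kcal/mol in electronic energy between the minima at the two ends of the path at ωB97M-V/def2-TZVP//B3LYP-D3(BJ)/def2-SVP in the gas phase.

How do the four barriers stand side by side? According to the calculation, with the saddle point and the minima on both sides kept as optimised at B3LYP-D3(BJ)/def2-SVP, the barrier in electronic energy above the minimum at the reactant end of the path in the gas phase comes to 65.6 kcal/mol at B3LYP/def2-SVP, 61.7 kcal/mol at M06-2X/def2-TZVP, 60.8 kcal/mol at ωB97M-V/def2-TZVP and 65.2 kcal/mol at B3LYP-D3(BJ)/def2-SVP.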